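`C/[N+:7]([O-:1])=[CH:8]/c1ccccc1F.FC(F)(F)C[C:9]#[CH:6]`

Notes to self on this step. Start with the left-hand partner: N7 carries a methyl group and O1, and a double bond joins N7 to C8. The formal charges sit on this unit, plus on N7 and minus on O1. C8 bears one hydrogen and a phenyl ring with a fluorine on the ring carbon next to the point of attachment. In the other partner, C6 is the terminal alkyne carbon and keeps its hydrogen. C9, its neighbour across the triple bond, bears a methylene group, and that methylene carries the trifluoromethyl group. So the two ends of the alkyne differ: a bare hydrogen on C6, a carbon chain on C9.

The reaction as drawn: `C/[N+:7]([O-:1])=[CH:8]/c1ccccc1F.FC(F)(F)C[C:9]#[CH:6]>>C[N:7]1[O:1][CH:6]=[C:9](CC(F)(F)F)[C@H:8]1c1ccccc1F`.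

As drawn, from left to right, this step is a 1,3-dipolar cycloaddition of a nitrone to an alkyne.

Reading the two sides against each other, C8 bonds to C9 and O1 bonds to C6. Those two bonds form, and N7, O1, C6, C9 and C8 end up in one five-membered ring, with the fluorophenyl ring on C8 and the methylene group on C9. C8-N7 drops to a single bond. C9-C6 is drawn triple on the left and double on the right. The methyl group stays on N7, and the hydrogen stays on C6.

Two conventions for these notes. Unless the sentence names something else, read every energy as electronic energy at B3LYP-D3(BJ)/def2-SVP in the gas phase and every barrier as measured from the complex of the two partners. The charges are IAO charges and the bond orders are of Wiberg's kind, in the IAO basis.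

The atoms to watch along the path are C8 and C9, and O1 and C6. Once 24% of the stretch of the path in which the bonds change lies behind, the electronic energy at B3LYP-D3(BJ)/def2-SVP in the gas phase has come to 15.4 kcal/mol above the complex of the two partners; C8-C9 measures 2.44 Å (bond order 0.14), O1-C6 measures 2.20 Å (0.19).

Where does the transition state lie? The transition state is reached at 42% of the stretch of the path in which the bonds change. How high is it? The calculation gives a barrier of 18.9 kcal/mol in electronic energy above the complex of the two partners at B3LYP-D3(BJ)/def2-SVP in the gas phase. Right beside it stands a barrier of 21.1 kcal/mol in electronic energy above the complex of the two partners at ωB97M-V/def2-TZVP//B3LYP-D3(BJ)/def2-SVP in the gas phase.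

Do C8-C9 and O1-C6 change together or one after the other? Along the path C8-C9 and O1-C6 change together. And at the transition state itself, does one of the two new bonds stand ahead of the other? O1-C6 and C8-C9 are about equally far along at the transition state. How far have the bond changes come there overall? Judged by how far the bond changes have come at the transition state, 33% on average (under 40% early, over 60% late), the transition state is early; the per cent of the stretch says where it lies on the way, which is another measure.

Then back to C8-C9 and O1-C6. Once 99% of the stretch of the path in which the bonds change lies behind, the electronic energy at B3LYP-D3(BJ)/def2-SVP in the gas phase has come to 27.0 kcal/mol below the complex of the two partners; C8-C9 measures 1.60 Å (bond order 0.92), O1-C6 measures 1.42 Å (1.02).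

At 99% of that stretch the path is not yet at its end: the energy there lies 9.6 kcal/mol above the minimum at the product end of the path. The whole step has a reaction energy that comes to -36.6 kcal/mol in electronic energy between the minima at the two ends of the path at B3LYP-D3(BJ)/def2-SVP in the gas phase.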